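`CC[C:6]#[N+:2][CH2-:7].c1ccc([C:5]#[CH:8])nc1>>CC[C:6]1=[N:2][CH2:7][CH:8]=[C:5]1c1ccccn1`

`CC[C:6]#[N+:2][CH2-:7].CC(C)[C:5]#[CH:8]>>CC[C:6]1=[N:2][CH2:7][CH:8]=[C:5]1C(C)C`

The two reactions drawn here belong to one class: read from left to right, each is a 1,3-dipolar cycloaddition of a nitrile ylide to an alkyne.

The 2-pyridyl member and the isopropyl member differ in one group, the substituent on C5 of the alkyne: in the 2-pyridyl member it is a pyridine ring joined through the carbon adjacent to its nitrogen, in the isopropyl member a carbon bearing two methyl groups and one hydrogen. The nitrile ylide is the same molecule in each: an ethyl group on C6, C6 triply bonded to the positively charged N2, and N2 bonded to C7, a methylene carbon with the formal negative charge. The alkyne is terminal, with a hydrogen on C8. Two new bonds form, C6-C5 and C7-C8, and no bond breaks as drawn. C5-C8, a triple bond in the alkyne, is drawn as a double bond in the product. The changed group sits directly on a reacting atom, C5, one end of the new C6-C5 bond. Each product is a neutral five-membered ring of C6, N2, C7, C8 and C5, with a double bond between C6 and N2, the ethyl group on C6 and a methylene carbon at C7.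

Which barrier is the lower is said only for gaps over 1.0 kcal/mol; the kind of energy and the medium stay the same throughout: electronic energy, in the gas phase; no structure is optimised anew for either level: the geometries are those of B3LYP-D3(BJ)/def2-SVP; the zero of both barriers is the separated molecules. The 2-pyridyl member comes to a barrier of 5.0 kcal/mol at M06-2X/def2-TZVP, the isopropyl member to one of 8.8 kcal/mol; the 2-pyridyl member's is the lower by 3.8 kcal/mol. The barriers at ωB97M-V/def2-TZVP are 4.6 kcal/mol for the 2-pyridyl member and 8.2 kcal/mol for the isopropyl member; between the two lies a gap of 3.6 kcal/mol, the 2-pyridyl member being the lower. Between M06-2X/def2-TZVP and ωB97M-V/def2-TZVP the two barriers move by -0.4 kcal/mol (the 2-pyridyl member) and -0.6 kcal/mol (the isopropyl member); the isopropyl member's barrier less the 2-pyridyl member's makes a gap of +3.8 kcal/mol before the change and of +3.6 kcal/mol after, a move of 0.2 kcal/mol. Among 218 counted pairs that 239 reactions of the class form, the median size of a barrier's move is 0.4 kcal/mol, that of a gap's move 0.2 kcal/mol; 0.3 kcal/mol or less is the move of eight gaps in ten; 131 of the pairs have a gap that is called at M06-2X/def2-TZVP: at ωB97M-V/def2-TZVP the order is kept in 126 of these, turned round in none and too close to call in 5; the count takes in this pair too. Should a further pair of this class come up, the gap at M06-2X/def2-TZVP stands for the gap at ωB97M-V/def2-TZVP, give or take 0.3 kcal/mol in eight cases of ten; a single barrier is another matter: its median move, 0.4 kcal/mol, is at least twice the gap's, 0.2 kcal/mol; none of these numbers says how accurate either level is. This pair's gap moves by 0.2 kcal/mol, within the allowance of 0.3 kcal/mol; the order of the two holds, with the 2-pyridyl member the lower at M06-2X/def2-TZVP as at ωB97M-V/def2-TZVP.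

How often such an estimate holds was counted on some computed cases of the class; for further cases it may hold less often.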